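Two bonds have to be made in `COC(OC)[C:5]#[N+:3][S-:9].FC(F)(F)[C:7]#[CH:2]>>COC(OC)[c:5]1[n:3][s:9][c:7](C(F)(F)F)[cH:2]1`: C5-C2 and S9-C7. The step drawn here, read from left to right, is a 1,3-dipolar cycloaddition of a nitrile sulfide to an alkyne. On the left stand two molecules. One is the nitrile sulfide, a chain running from C5 through N3 to S9, with a formal plus charge on N3 and a formal minus charge on S9. C5 carries a dimethoxymethyl group. The other is a terminal alkyne: C2 bears a hydrogen, C7 bears a trifluoromethyl group, and a triple bond joins the two. On the right stands one molecule, an isothiazole, a five-membered ring of three carbons, one nitrogen and one sulfur, and both formal charges are gone. Nothing has to be broken outright: C5-N3 and C2-C7 are each drawn as a triple bond on the left and remain in the ring as double bonds in the Kekulé drawing on the right. The two alkyne carbons pair off with opposite ends of the nitrile sulfide: the hydrogen-bearing C2 bonds to C5, the carbon with the dimethoxymethyl group, and C7, with its trifluoromethyl group, bonds to S9. In the product, C2 and its hydrogen stand between the two substituted ring carbons. Throughout this class two molecules become one; geometries, harmonic frequencies and energies are all computed at B3LYP-D3(BJ)/def2-SVP in the gas phase; the two reaction energies told here are taken between the separate, relaxed molecules of the two sides, as the product side's energy less the reactant side's. This step's reaction energy: -89.3 kcal/mol in electronic energy, -85.2 kcal/mol with zero-point energy; the correction is +4.1 kcal/mol. Zero-point energy is what vibrations hold even at absolute zero; where two molecules join, part of their translation and rotation turns into new vibrations, which add to the product side's zero-point energy. Across all classes, over 22,029 computed steps in which two molecules become one (none larger than 28 non-hydrogen atoms), around a median of +4.5 kcal/mol, four in five of the corrections lie from +3.4 kcal/mol to +5.6 kcal/mol; without a class to go by, the estimate is the electronic reaction energy plus 4.5 kcal/mol, give or take 1.1 kcal/mol. That margin comes from the classes counted, most of them cycloadditions, and holds less often outside them. +4.1 kcal/mol is the median correction of 396 counted steps of this one class; four in five of them lie from +3.6 kcal/mol to +4.8 kcal/mol; the step told here stands inside that range. For a further step of the class: add 4.1 kcal/mol to its electronic reaction energy to obtain the one with zero-point energy; margin 0.7 kcal/mol, that range's farthest reach from its median; both margins are on the correction between the two kinds of energy, neither on the level's own error. For this step the count of molecules alone leads to -84.8 kcal/mol, the calculation to -85.2 kcal/mol: a gap of 0.4 kcal/mol, inside the count's margin of 1.1 kcal/mol. The class's rule on this step: -89.3 kcal/mol plus 4.1 kcal/mol gives -85.2 kcal/mol, which is the computed value to the tenth; of the two the class's rule lands nearer.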